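`[CH:5]#[N+:9][CH2-:2].COC(OC)[CH:7]=[C:4](C)C`

Both members use the same partner, `[CH:5]#[N+:9][CH2-:2]`, with C5 at one end and C2 at the other. The other partner is an alkene: C4 carries two methyl groups in both members, and C7 carries one hydrogen plus the group that varies. That group is dimethoxymethyl in `COC(OC)[CH:7]=[C:4](C)C` and phenoxy in `C[C:4](C)=[CH:7]Oc1ccccc1`. In the phenoxy member an oxygen is bonded straight to C7; in the dimethoxymethyl member C7 is bonded to a carbon that bears the two oxygens.

Whole reactions as drawn: `[CH:5]#[N+:9][CH2-:2].COC(OC)[CH:7]=[C:4](C)C>>COC(OC)[C@@H:7]1[CH2:2][N:9]=[CH:5][C:4]1(C)C` and `[CH:5]#[N+:9][CH2-:2].C[C:4](C)=[CH:7]Oc1ccccc1>>C[C:4]1(C)[CH:5]=[N:9][CH2:2][C@H:7]1Oc1ccccc1`. Two bonds form, C5-C4 and C2-C7. The products `COC(OC)[C@@H:7]1[CH2:2][N:9]=[CH:5][C:4]1(C)C` and `C[C:4]1(C)[CH:5]=[N:9][CH2:2][C@H:7]1Oc1ccccc1` each hold a five-membered ring. The change sits on C7, an atom that gains a bond; its neighbour C4 gains the other new bond.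

What does the swap do to the barrier? How do the two new bonds look at each transition state? Where does the step end?

What follows is electronic energy at ωB97M-V/def2-TZVP on geometries from B3LYP-D3(BJ)/def2-SVP in the gas phase, with each barrier counted from the separated molecules, wherever nothing else is named. Across the pair, from the dimethoxymethyl member to the phenoxy member the barrier in electronic energy above the separated molecules at ωB97M-V/def2-TZVP//B3LYP-D3(BJ)/def2-SVP in the gas phase goes up by 4.6 kcal/mol, from 7.6 kcal/mol to 12.2 kcal/mol.

Now the transition states. On position along the path, the transition state is early in both members. The group stands on C7. The bond to ask about next is C2-C7. How long is it in each member? C2-C7 at the transition state of the phenoxy member, 2.53 Å, is longer than that bond at the transition state of the dimethoxymethyl member, 2.47 Å. Then C5-C4, the bond on the neighbouring atom. C5-C4 at the transition state of the dimethoxymethyl member, 2.40 Å, is longer than that bond at the transition state of the phenoxy member, 2.33 Å. Within each member, how do the two distances compare? Here C2-C7 at the transition state of the dimethoxymethyl member, 2.47 Å, is longer than C5-C4, 2.40 Å, and C2-C7 at the transition state of the phenoxy member, 2.53 Å, is longer than C5-C4, 2.33 Å.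

Now bond orders. By bond order is meant the Wiberg bond order in the IAO basis, at B3LYP-D3(BJ)/def2-SVP. Which bond has come how far? C5-C4 and C2-C7 are about equally far along at the transition state of the dimethoxymethyl member, and C5-C4 and C2-C7 are about equally far along at the transition state of the phenoxy member. The two members are about the same in the share of its change in bond order that C5-C4 has made and the share of its change in bond order that C2-C7 has made, all at the transition state.

Now the end of the step. The reaction energy in electronic energy between the separate, relaxed molecules of the two sides at ωB97M-V/def2-TZVP//B3LYP-D3(BJ)/def2-SVP in the gas phase for the dimethoxymethyl member, -76.8 kcal/mol, is lower than that for the phenoxy member, -73.9 kcal/mol. Back to the barriers for a moment: the barrier in electronic energy above the separated molecules at B3LYP-D3(BJ)/def2-SVP in the gas phase for the dimethoxymethyl member, 5.2 kcal/mol, is lower than that for the phenoxy member, 8.7 kcal/mol.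

Does the C5-C4 distance at the transition state go along with the barrier here?

In this pair the lower barrier in electronic energy above the separated molecules at ωB97M-V/def2-TZVP//B3LYP-D3(BJ)/def2-SVP in the gas phase goes with the longer C5-C4 distance at the transition state.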